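The forecaster thought first of a ring closure in which the four-carbon chain of `[CH2:3]=[CH:6]/[CH:5]=[C:8](\C)N` folds its two ends onto each other. What the drawn structures say, for my own reference: C8 carries the methyl group and the amino group, C3 is the plain methylene end, and C5 and C6 sit in between. In the labelled form the reactant is `C/[C:8](N)=[CH:5]\[CH:6]=[CH2:3]` and the product is `C[C@:8]1(N)[CH2:3][CH:6]=[CH:5]1`. C8-C3 forms, and that closes a ring of four atoms. C8-C5 drops to a single bond. C5-C6 rises to a double bond. C6-C3 drops to a single bond. Nothing breaks outright.

Now the forecaster's line of thought toward the barrier. The forecaster reasoned that a closure of this type would be hard even in the unsubstituted case. It reasoned that the open chain should be a comfortable reactant, and that the small ring should cost energy. The forecaster argued that the amino nitrogen would share its lone pair with the chain in the reactant, and that this benefit would be gone once C8 is saturated. The forecaster concluded that this loss should push the barrier upward. The methyl group was thought to matter mostly not at all electronically, and the forecaster held that nothing at C3 would compensate.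

On the look of the transition state, the forecaster reasoned that a costly closure with heavy rehybridization at C8 should place the saddle point on the late side. The forecaster pictured a forming bond that would already be partly drawn in, yet would still be longer than a finished single bond.

Then the geometry from the calculation. The saddle point has the reacting atoms in the ring of four, with a single imaginary frequency of 507i cm-1, and the path has a single stage. The calculation gives C8-C3 at 2.18 Å at the transition state, against C8-C3 at 1.60 Å at the product end of the path. A note on conventions before the electronic picture: bond orders are Wiberg bond orders in the IAO basis and charges are IAO charges, at B3LYP-D3(BJ)/def2-SVP. The calculation gives a C8-C3 bond order of 0.49 at the transition state, and C8-C3 has covered 48% of the way to its product bond order. Around the rest of the ring it gives a C8-C5 bond order of 1.19, a C5-C6 bond order of 1.65 and a C6-C3 bond order of 1.32. For the two ends, the calculation puts 0.17 e on C8 and -0.37 e on C3.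

Now the energies, with the convention noted once: the level is ωB97M-V/def2-TZVP//B3LYP-D3(BJ)/def2-SVP in the gas phase and the energies are given in electronic energy, unless something else is named; a barrier is counted from the minimum at the reactant end of the path. The calculation gives a 39.4 kcal/mol barrier in electronic energy above the minimum at the reactant end of the path at ωB97M-V/def2-TZVP//B3LYP-D3(BJ)/def2-SVP in the gas phase. For the whole step it gives a reaction energy of 11.5 kcal/mol in electronic energy between the minima at the two ends of the path at ωB97M-V/def2-TZVP//B3LYP-D3(BJ)/def2-SVP in the gas phase.

Verdicts, item by item. On the height: the blind forecast of 45.0 kcal/mol for the barrier in electronic energy above the minimum at the reactant end of the path at ωB97M-V/def2-TZVP//B3LYP-D3(BJ)/def2-SVP in the gas phase came out 5.6 kcal/mol too high. On the distance: the blind forecast of 2.15 Å for C8-C3 at the transition state came out 0.03 Å too short, which counts as a hit. On the position along the path: the blind forecast that the transition state would be late does not hold: this is a central transition state.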